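How high is the barrier to turning this amide about its carbon-nitrogen bond? An answer starts from the drawing, moves on to the shape at each stage of the motion, and finishes with the energies.

`c1ccccc1CC[C@H]1[CH2:6][N:4]([C:5](=[O:7])[CH:3]2[CH2:1]CNCC2)[CH2:2]C(N1Cc1cccc(c1)C(F)(F)F)=O`

No bond forms or breaks: this is a turn around the carbon-nitrogen bond in a tertiary amide. C5 carries O7 and C3, and C3 is a ring carbon of a piperidine whose nitrogen bears a hydrogen. The neural network potential OrbMol v2 gave both geometries and energies. N4 belongs to a piperazinone ring and has no hydrogen. Its ring neighbours are distinct: C2 is the methylene beside the ring carbonyl, and C6 is the methylene beside the stereocentre that holds the phenylethyl chain. The remaining ring nitrogen carries a benzyl group with a trifluoromethyl substituent on its aromatic ring.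

The drawing leaves several questions open. Which ring carbon faces O7 at each end of the motion, and where do C2 and C6 stand at the top? Does C5-N4 stretch on the way up? Does N4 keep its substituents in one plane, or does it fold? Do C5-O7 and C5-C3 respond? Does the piperidine stay still while the amide turns? Is the end of the motion equal in energy to its start?

C6 and C2 trade places: C6 is on the side of O7 before the turn, C2 after the turn. The torsion O7-C5-N4-C2 moves from about 160° through 64° in the transition state to about -5°, and the torsion O7-C5-N4-C6 is about 10° before the turn, -59° at the transition state and about -145° after the turn. At the transition state C6 and C2 straddle the carbonyl plane and lean toward O7. Before the turn C5-N4 is 1.38 Å, at the saddle point 1.44 Å, after the turn 1.38 Å. The angle sum at N4 goes from 353° before the turn to about 335° in the transition structure and to 350° after the turn. C5-O7 goes from 1.22 Å before the turn to 1.21 Å at the saddle and to 1.22 Å after the turn, and C5-C3 is 1.52 Å before the turn, 1.50 Å in the transition structure and 1.52 Å after the turn. OrbMol v2 mimics ωB97M-V with def2-TZVPD. C5-C3 turns as well on the way, and the torsion angle O7-C5-C3-C1 passes from about -95° before the turn to -7° in the transition structure and to about 105° after the turn.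

The scale is gas-phase electronic energy, from the starting minimum. The amide crosses a 16.0 kcal/mol barrier. The path began from one starting conformer. The second minimum sits 2.9 kcal/mol above the first, and the same saddle point costs 13.1 kcal/mol for the reverse step. Just one of the two ways over the top was followed.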